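Two bonds have to be made and one broken in `C[C:5]#[CH:2].C1CC([S:8][OH:7])C1>>C/[CH:5]=[CH:2]/[S@@:8](C1CCC1)=[O:7]`: C5-H7 and C2-S8 form, and O7-H7 breaks. Both new bonds land on the two alkyne carbons, of which C5 carries the methyl group and C2 carries its own hydrogen. The sulfur S8 carries a four-membered carbon ring, and O7 holds H7. The triple bond C5-C2 becomes a double bond, and so does the single bond S8-O7.

As drawn, from left to right, this step is a syn addition of a sulfenic acid to an alkyne over five centres, giving the vinyl sulfoxide.

Two things stay open. How high is the saddle point that joins these structures? And when one saddle point can be quoted as several numbers, what does each of them count?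

Each energy below stands in the setting, unless another is named: electronic energy, ωB97M-V/def2-TZVP//B3LYP-D3(BJ)/def2-SVP, the gas phase, with a barrier measured from the separated molecules. For this saddle point the calculation finds a 17.0 kcal/mol barrier at ωB97M-V/def2-TZVP//B3LYP-D3(BJ)/def2-SVP in the gas phase, in electronic energy, above the separated molecules.

What becomes of that figure once the molecules keep their zero-point motion? The saddle point then carries a 16.0 kcal/mol barrier at ωB97M-V/def2-TZVP//B3LYP-D3(BJ)/def2-SVP in the gas phase, in electronic energy with zero-point energy, above the separated molecules.

The next kind of energy is enthalpy. Here the saddle point carries a 15.3 kcal/mol barrier at ωB97M-V/def2-TZVP//B3LYP-D3(BJ)/def2-SVP in the gas phase, in enthalpy, above the separated molecules. Read as a shift, the barrier, counted from the separated molecules, falls by 1.7 kcal/mol when enthalpy takes the place of electronic energy at B3LYP-D3(BJ)/def2-SVP in the gas phase.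

And free energy, the kind that comes after enthalpy? The computed saddle point stands at a 27.0 kcal/mol barrier at ωB97M-V/def2-TZVP//B3LYP-D3(BJ)/def2-SVP in the gas phase, in free energy (harmonic, 1 atm), above the separated molecules. Read as a shift, the barrier, counted from the separated molecules, rises by 10.0 kcal/mol when free energy (harmonic, 1 atm) takes the place of electronic energy at B3LYP-D3(BJ)/def2-SVP in the gas phase.

How do the low modes enter? Treated after Grimme, they give a 27.5 kcal/mol barrier at ωB97M-V/def2-TZVP//B3LYP-D3(BJ)/def2-SVP in the gas phase, in free energy (low modes after Grimme, 1 atm), above the separated molecules.

One choice inside free energy remains. The standard state names the reference at which each species is counted: a fixed pressure for a gas, a fixed concentration for a dissolved species. With the new standard state and harmonic modes, the saddle point carries a 25.1 kcal/mol barrier at ωB97M-V/def2-TZVP//B3LYP-D3(BJ)/def2-SVP in the gas phase, in free energy (harmonic, 1 M), above the separated molecules. With the low modes after Grimme, the same saddle point carries a 25.7 kcal/mol barrier at ωB97M-V/def2-TZVP//B3LYP-D3(BJ)/def2-SVP in the gas phase, in free energy (low modes after Grimme, 1 M), above the separated molecules.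

Where does the step lead? The path ends at the vinyl sulfoxide `C/C=C/[S@](=O)C1CCC1`.

The step has a -18.5 kcal/mol reaction energy at B3LYP-D3(BJ)/def2-SVP in the gas phase, in electronic energy, between the minima at the two ends of the path.

The path has a -24.5 kcal/mol reaction energy at ωB97M-V/def2-TZVP//B3LYP-D3(BJ)/def2-SVP in the gas phase, in electronic energy, between the minima at the two ends of the path.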